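Which bonds have to break and which have to change their order in `CC(C)(C)O[C:3]1=[CH:5][C:6](=O)[C@@H:9]1C#N>>CC(C)(C)O/[C:3]([CH:5]=[C:6]=O)=[CH:9]\C#N`, and how high is the barrier of this step? C6-C9 breaks, C6-C5 rises to a double bond, C3-C9 rises to a double bond, and C5-C3 drops to a single bond. The step drawn here, read from left to right, is an electrocyclic ring opening of a cyclobutenone to a vinylketene.

A single molecule undergoes the step, with no partner, and no hydrogen changes its place. The reactant holds a ring of four carbons, joined in the order C3, C5, C6, C9, with C9 closing back onto C3. The ring's double bond lies between C3 and C5. C3 bears the tert-butoxy group through its oxygen, a group whose outer carbon carries three methyl groups. C5 bears one hydrogen. C6 is the carbonyl carbon of the ring and bears the doubly bonded oxygen. C9 is the one stereocentre of the molecule: it bears one hydrogen and the cyano group, and its two ring bonds run to C3 and to C6. The bond that breaks thus joins the carbonyl carbon to the carbon with the cyano group, and it stands across the ring from the double bond between C3 and C5.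

In the product the ring is gone and an open chain stands in its place. C6 now bears two double bonds, one to C5 and one to its oxygen, which make up the ketene unit. C9 is no longer a stereocentre: it is doubly bonded to C3, and as drawn its cyano group lies on the same side of that new double bond as the tert-butoxy oxygen on C3.

Gas phase, electronic energies, barriers from the minimum at the reactant end of the path; the geometries come from B3LYP-D3(BJ)/def2-SVP. From B3LYP/def2-SVP to B3LYP-D3(BJ)/def2-SVP this step's barrier goes from 17.2 kcal/mol to 16.5 kcal/mol: by -0.7 kcal/mol. Among the 95 steps of its class computed alike the median move is -0.6 kcal/mol; between -1.0 kcal/mol and -0.3 kcal/mol lie eight of ten: this step lies inside that span. A next step of this class computed alike: its barrier at B3LYP/def2-SVP plus the class's median, give or take 0.4 kcal/mol, is what to expect at B3LYP-D3(BJ)/def2-SVP: it held in eight of ten or more of these steps. This step's own sum, 16.6 kcal/mol, misses its barrier at B3LYP-D3(BJ)/def2-SVP by 0.1 kcal/mol: within the allowance; with nothing added the two barriers lie 0.7 kcal/mol apart; this step is itself among the 95 steps counted.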